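`C[C:5]1=[CH:1][CH:4]=[C:6](c2ccco2)[CH2:11][CH2:3]1.[CH2:10]=[CH2:7]`

The bonds to be made are H11-C10 and H3-C7, and the bonds to be broken are H11-C11 and C3-H3, in the reaction `C[C:5]1=[CH:1][CH:4]=[C:6](c2ccco2)[CH2:11][CH2:3]1.[CH2:10]=[CH2:7]>>C[c:5]1[cH:1][cH:4][c:6](-c2ccco2)[cH:11][cH:3]1.[CH3:10][CH3:7]`. The step drawn here, read from left to right, is a transfer of two hydrogens from a dihydroarene to an alkene, drawn as one step. The dihydroarene is a six-membered carbon ring running C5, C1, C4, C6, C11, C3 and back to C5, drawn with double bonds at C5-C1 and C4-C6. C5 carries a methyl group and C6 a furyl group. The two ring atoms that give up hydrogen, C11 and C3, are neighbouring methylene carbons: C11 is bonded to C6 and holds H11, and C3 is bonded to C5 and holds H3. The alkene is ethene, with C10 and C7 joined by the double bond and each bearing two hydrogens. In the same step, C10-C7 drops to a single bond, while C11-C3, C11-C6, C3-C5 and C1-C4 gain double-bond character. New on the product side are a benzene ring, whose methyl and furyl groups stand para to each other and whose C11 and C3 each bear one hydrogen, and ethane, with the former H11 on C10 and the former H3 on C7. Both barriers count from the separated molecules, at B3LYP-D3(BJ)/def2-SVP in the gas phase, with geometries and harmonic frequencies of that level; in this class two molecules meet at the saddle point. The zero-point energy is the vibrational energy left at absolute zero; the saddle point's share less the starting point's is added to the electronic barrier. The electronic barrier of this step, 23.2 kcal/mol, becomes 20.7 kcal/mol with zero-point energy: the correction amounts to -2.5 kcal/mol. Among 50 steps of this class the correction runs from -3.6 kcal/mol to -2.4 kcal/mol in four cases of five, with -3.1 kcal/mol as its median; the step told here lies inside that range. A margin of 0.7 kcal/mol around the electronic barrier less 3.1 kcal/mol took in at least four in five of these steps: keep it for a further step. Here: 23.2 kcal/mol less 3.1 kcal/mol leaves 20.1 kcal/mol, against 20.7 kcal/mol computed: 0.6 kcal/mol apart, inside the margin. B3LYP-D3(BJ)/def2-SVP puts this step's electronic barrier too low: on the same geometries ωB97M-V/def2-TZVP gives 33.8 kcal/mol.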